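`C[S:5][O:7][C:2](C)(C)[C:3]#[C:1]c1ccccc1`

A phenyl group sits on C1, two methyl groups sit on C2 and one methyl group sits on S5 in the step drawn as `C[S:5][O:7][C:2](C)(C)[C:3]#[C:1]c1ccccc1>>C[S@@:5](=[O:7])[C:1](c1ccccc1)=[C:3]=[C:2](C)C`. As drawn, from left to right, this step is a [2,3]-sigmatropic rearrangement of a propargylic sulfenate to an allenyl sulfoxide.

The reactant has an open chain of reacting atoms that run in the sequence S5, O7, C2, C3, C1. Its sulfur atom S5 has two neighbours, the methyl carbon and O7, and O7 is singly bonded to C2. C2 is a carbon with two methyl groups and no hydrogen, and it is singly bonded to C3. C3 and C1 are the two carbons of the alkyne, and neither carries a hydrogen. The product is an isomer of the reactant, with an allene unit in which C3 stands between C1 and C2. The new bond on the product side is C1-S5, which joins the two ends of the sequence, and C2-O7 is gone. At the transition state the reacting atoms form a ring of five atoms. S5-O7 rises to a double bond as drawn, and S5 has three neighbours in the product, with its configuration specified in the drawing. C3-C2 rises to a double bond. C1-C3, triple in the reactant, is a double bond in the product.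

Both levels are run on one set of geometries, from B3LYP-D3(BJ)/def2-SVP; the comparison is of electronic energies in the gas phase; by reaction energy is meant the difference between the reactant and the product, each at its lowest located minimum. At B3LYP-D3(BJ)/def2-SVP this step's reaction energy is 7.5 kcal/mol; at B3LYP-D3(BJ)/def2-TZVP it is -5.2 kcal/mol: the reaction energy shifts by -12.7 kcal/mol; so the reaction energy changes sign with the level. Over 89 counted steps of this class, the shift has a median of -11.8 kcal/mol, eight of ten from -12.8 kcal/mol to -11.3 kcal/mol; this step, one of those counted, lies inside that span. For a further step in this class, the reaction energy at B3LYP-D3(BJ)/def2-TZVP is estimated as the one at B3LYP-D3(BJ)/def2-SVP less 11.8 kcal/mol; 1.0 kcal/mol is the margin, as far as that span reaches from the median; it is the shift's spread that the margin measures: how near either level comes to the true value is another matter. For this step the rule yields 7.5 kcal/mol less 11.8 kcal/mol, that is -4.3 kcal/mol; the calculation at B3LYP-D3(BJ)/def2-TZVP has -5.2 kcal/mol, a gap of 0.9 kcal/mol, inside the margin.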